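Which of the new carbon-carbon bonds in this step is shorter at the saddle point? The step as drawn is `C(=O)(/[CH:9]=[CH:8]/c1c2ccccc2[nH]c1)c1cc(oc1C)C.[CH:6]1C[CH:3]=[CH:2][CH:7]=1>>c1(C(=O)[C@H:9]2[C@H:8](c3c4ccccc4[nH]c3)[C@H:3]3[CH:2]=[CH:7][C@@H:6]2C3)cc(C)oc1C`. The drawing shows a Diels-Alder reaction. In the substrate, C9 and C8 are the alkene carbons: C9 bears the carbonyl group, which links it to the dimethylfuran ring, and C8 bears the indole ring. In the cyclopentadiene, C3-C2 and C7-C6 are the double bonds, joined through C2-C7, and a methylene group bridges C3 and C6. Between reactants and product, C8-C3 and C9-C6 form, C9-C8, C3-C2 and C7-C6 drop to single bonds, and C2-C7 rises to a double bond. The atoms C8 and C9 carry different groups, while C3 and C6 are both ring carbons next to the methylene group. How far apart are the reacting carbons at the saddle point? In the optimised structure, C9-C6 in the transition structure, 2.30 Å, is longer than C8-C3, 2.10 Å. The yardstick is C8-C3 measuring 1.57 Å at the path's end, beside C9-C6 measuring 1.57 Å at the end of the path. What bond orders go with these distances? In what comes next, charges and Wiberg bond orders are from GFN2-xTB. The forming bonds appear as C8-C3 with a bond order of 0.37 at the saddle point and C9-C6 with a bond order of 0.27. The alkene of the substrate appears as C9-C8 with a bond order of 1.40. The ring of the cyclopentadiene has C3-C2 with a bond order of 1.43, C2-C7 with a bond order of 1.40 and C7-C6 with a bond order of 1.48. Which partner gives up charge at the saddle point? In the calculation, the cyclopentadiene has given up electron density at the transition state, and the substrate has taken up electron density at the saddle point. What is the barrier, and where does the step end? The geometries and energies stem from OrbMol v2, a neural network potential. The potential was trained to match ωB97M-V/def2-TZVPD. Geometries and energies both carry a correction from a small network taught on similar steps at the potential's target DFT level. From here on, the zero is the complex of the two partners, in gas-phase electronic energy. For this step the calculation finds a 19.2 kcal/mol barrier. The product side comes with a -18.8 kcal/mol reaction energy between the path's two minima. Just one starting conformer and arrangement of the partners was followed. The carbonyl group on the alkene lies under the diene (endo), and the other approach is not told here.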